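What can be read off before any energy is claimed? In `Fc1ccc([C:7]#[N+:6][CH2-:5])cc1`, C7 carries a fluorophenyl ring, N6 bears the formal positive charge, and C5 is a methylene end with the formal negative charge. In `CCOC[C:2]#[CH:3]`, C3 is the terminal alkyne carbon with its hydrogen, and C2 carries the ethoxymethyl group. The drawn product is `CCOC[C:2]1=[CH:3][C:7](c2ccc(F)cc2)=[N:6][CH2:5]1`. Its ring has five members. Two bonds form, C7-C3 and C5-C2, and C3-C2 and C7-N6 are each drawn triple on the left and double on the right.

The step drawn here, read from left to right, is a 1,3-dipolar cycloaddition of a nitrile ylide to an alkyne.

What could be expected from these structures alone? The forecaster reasoned that C5 should be strongly nucleophilic and that the frontier orbitals of the dipole should sit close to those of the alkyne, so the barrier should be low. The forecaster judged the pairing of C5 with the internal carbon C2 to be the less natural one, so the barrier should sit a little above the least such a dipole could show. The forecaster expected a strongly downhill reaction. Two new sigma bonds should replace one alkyne pi bond and the fragile, charge-separated system of the ylide. The change from a high-energy dipole to a neutral imine-containing ring should be very favourable.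

How high is the saddle point, then, and measured from what? Unless something else is named, an energy here is an electronic energy at ωB97M-V/def2-TZVP on geometries from B3LYP-D3(BJ)/def2-SVP in the gas phase and a barrier is counted from the separated molecules. The calculation gives a 7.4 kcal/mol barrier above the separated molecules, in electronic energy at ωB97M-V/def2-TZVP//B3LYP-D3(BJ)/def2-SVP in the gas phase. On the height of this climb, the blind forecast of 9.0 kcal/mol for the barrier in electronic energy above the separated molecules at ωB97M-V/def2-TZVP//B3LYP-D3(BJ)/def2-SVP in the gas phase proved 1.6 kcal/mol too high, which counts as a hit.

Is that zero beyond question, though? The two partners also form a complex at the reactant end of the path, and that minimum offers a second zero. This second count yields a 10.9 kcal/mol barrier above the complex of the two partners, in electronic energy at ωB97M-V/def2-TZVP//B3LYP-D3(BJ)/def2-SVP in the gas phase.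

How far apart do the two zeros lie on the level that made the geometries? Counted from the complex of the two partners the barrier in electronic energy at B3LYP-D3(BJ)/def2-SVP in the gas phase is 4.5 kcal/mol higher than counted from the separated molecules. One caution: in a basis of this size each partner borrows the other's basis functions once the two are close, which lowers the complex and the transition state by a few kcal/mol against the separated molecules (basis-set superposition).

The next thing to test is how much the barrier hangs on the method, with the structures left untouched. Keeping the structures of the saddle point and of the minima on both sides as B3LYP-D3(BJ)/def2-SVP gave them, the barrier in electronic energy above the separated molecules in the gas phase is 4.4 kcal/mol at B3LYP-D3(BJ)/def2-SVP, 3.6 kcal/mol at PBE0-D3(BJ)/def2-SVP, 7.7 kcal/mol at ωB97X-D/6-311+G(d,p) and 7.4 kcal/mol at ωB97M-V/def2-TZVP. Two of those values call for a direct comparison with the level of the geometries. First, set against B3LYP-D3(BJ)/def2-SVP, PBE0-D3(BJ)/def2-SVP//B3LYP-D3(BJ)/def2-SVP moves the barrier, counted from the separated molecules, by 0.8 kcal/mol: the two values count as about the same; both barriers are in electronic energy in the gas phase. Next, set against B3LYP-D3(BJ)/def2-SVP, ωB97X-D/6-311+G(d,p)//B3LYP-D3(BJ)/def2-SVP raises the barrier, counted from the separated molecules, by 3.3 kcal/mol; both barriers are in electronic energy in the gas phase.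

Where does the step lead, and how can that be counted? The path ends with a reaction energy of -93.8 kcal/mol between the minima at the two ends of the path, in electronic energy at ωB97M-V/def2-TZVP//B3LYP-D3(BJ)/def2-SVP in the gas phase. The geometry level has a reaction energy of -90.4 kcal/mol between the minima at the two ends of the path, in electronic energy at B3LYP-D3(BJ)/def2-SVP in the gas phase. Full separation brings a reaction energy of -97.8 kcal/mol between the separate, relaxed molecules of the two sides, in electronic energy at ωB97M-V/def2-TZVP//B3LYP-D3(BJ)/def2-SVP in the gas phase. The blind forecast of -72.0 kcal/mol for the reaction energy in electronic energy between the separate, relaxed molecules of the two sides at ωB97M-V/def2-TZVP//B3LYP-D3(BJ)/def2-SVP in the gas phase proved 25.8 kcal/mol too high.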